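`O=C(c1ccc([C:4]#[N+:6][S-:2])cc1)C(F)(F)F.Cl[C:8]#[CH:7]>>O=C(c1ccc(-[c:4]2[n:6][s:2][cH:7][c:8]2Cl)cc1)C(F)(F)F`

`COCc1ccc([C:4]#[N+:6][S-:2])cc1.Cl[C:8]#[CH:7]>>COCc1ccc(-[c:4]2[n:6][s:2][cH:7][c:8]2Cl)cc1`

One class holds both reactions shown: taken from left to right as drawn, either one is a 1,3-dipolar cycloaddition of a nitrile sulfide to an alkyne.

Same in both, the trifluoroacetyl member and the methoxymethyl member: the left-hand side is two molecules, and one of them is the same alkyne each time, with chlorine on C8 and hydrogen on C7. The other is a para-substituted benzene ring carrying the nitrile sulfide unit through C4. In that unit C4 is triply bonded to N6, and N6 is joined to S2, with a formal plus on N6 and a formal minus on S2.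

The right-hand side is one molecule, and it has a five-membered ring that the left-hand side lacks. Going round it: C4, N6, S2, C7, C8, and back to C4. Two new bonds close that ring: C4-C8 forms and S2-C7 forms. The triple bonds between C4 and N6 and between C8 and C7 are gone, and each of these atom pairs is now joined by a ring bond. The formal charges on N6 and S2 are gone as well.

The one changed group sits on the benzene ring: a trifluoroacetyl group in the trifluoroacetyl member, a methoxymethyl group in the methoxymethyl member. On the left-hand side it is para to the ring carbon bonded to C4. On the right-hand side it holds that same para position, and C4 is now an atom of the new ring. That puts the group further off, across the benzene ring from the atoms whose bonds change.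

For both members the reaction energy is taken between the separate, relaxed molecules of the two sides, right-hand side less left-hand side; neither the kind of energy nor the medium changes: each number is an electronic reaction energy in the gas phase; the structures of reactants and products were optimised once, at B3LYP-D3(BJ)/def2-SVP, and both levels use them; lower means more negative or less positive, and a lower member is named only where the two differ by more than 1.0 kcal/mol.

Taken at B3LYP/def2-SVP, the reaction energy is -76.7 kcal/mol in the trifluoroacetyl member's case and -75.4 kcal/mol in the methoxymethyl member's; the difference comes to 1.3 kcal/mol, and the lower value belongs to the trifluoroacetyl member.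

At B3LYP-D3(BJ)/def2-SVP the reaction energy of the trifluoroacetyl member is -84.7 kcal/mol and that of the methoxymethyl member -83.4 kcal/mol; the trifluoroacetyl member's reaction energy is the lower of the two, by 1.3 kcal/mol.

Run the methoxymethyl member's reaction forwards and the trifluoroacetyl member's backwards, on paper: the energy of that exchange is the methoxymethyl member's reaction energy less the trifluoroacetyl member's.

As the level changes, the trifluoroacetyl member's reaction energy shifts by -8.0 kcal/mol, the methoxymethyl member's by -8.0 kcal/mol; the difference is +1.3 kcal/mol both times: unchanged to the tenth.

For 434 counted pairs from 325 reactions of the class, signs aside, the median is 8.4 kcal/mol for a reaction energy's shift and 0.3 kcal/mol for a difference's change, and 0.9 kcal/mol bounds the change in eight pairs out of ten; for the 262 pairs that can be ranked at B3LYP/def2-SVP, the ranking at B3LYP-D3(BJ)/def2-SVP is the same in 212, reversed in none and too close to call in 50; this pair was itself counted for the class.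

For a pair of the class that was not counted, the difference at B3LYP/def2-SVP serves as the estimate at B3LYP-D3(BJ)/def2-SVP, to within 0.9 kcal/mol eight times out of ten; in 212 of the 262 ranked pairs the lower member stays the same; for a single reaction energy the median shift is 8.4 kcal/mol: at least twice a difference's 0.3 kcal/mol; agreement between the two settings is counted; the accuracy of either level is a separate matter.

The rule holds exactly here: the difference is the same to the tenth at both settings; and the trifluoroacetyl member keeps the lower reaction energy from B3LYP/def2-SVP to B3LYP-D3(BJ)/def2-SVP.

How often such an estimate holds was counted on some computed cases of the class; for further cases it may hold less often.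

On the same geometries the more reliable ωB97M-V/def2-TZVP gives reaction energies of -92.5 kcal/mol for the trifluoroacetyl member and -90.2 kcal/mol for the methoxymethyl member.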